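`C/[CH:9]=[CH:8]/[CH:1]=[CH2:5].O=C1OC[CH:7]=[CH:6]1`

Both reactions use the same ring partner, `O=C1[CH:6]=[CH:7]CO1`, a five-membered lactone in which the C6-C7 double bond has C6 next to the carbonyl carbon and C7 next to the ring methylene. Both also use the same four-carbon chain, in which C5-C1 and C8-C9 are double bonds and C5 is a methylene end. In each reaction two bonds form, C5-C6 and C9-C7, closing a six-membered carbocycle fused to the lactone. C6-C7, C5-C1 and C8-C9 each drop to a single bond, and C1-C8 rises to a double bond. At the transition state of each reaction the reacting atoms form a ring of six atoms, and the shape is exo.

The one change sits on C9. In the methyl member C9 bears a methyl group, `[CH2:5]=[CH:1]/[CH:8]=[CH:9]/C`; in the methylthio member it bears a methylthio group, `[CH2:5]=[CH:1]/[CH:8]=[CH:9]/SC`. C9 is an atom that gains a bond, so the varied group stands directly on a reacting atom, and C5, the other terminal atom of the chain, lies three bonds away from it. What does this exchange do to the barrier? What happens to the new bond at C9, and does the change reach the other end of the chain, at C5-C6? How evenly do the two new bonds form in each member?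

Unless something else is named, an energy here is an electronic energy at ωB97M-V/def2-TZVP on geometries from B3LYP-D3(BJ)/def2-SVP in the gas phase, and a barrier is counted from the separated molecules. Across the pair, going from the methyl member to the methylthio member lowers the barrier in electronic energy above the separated molecules at ωB97M-V/def2-TZVP//B3LYP-D3(BJ)/def2-SVP in the gas phase by 1.1 kcal/mol, from 20.7 kcal/mol to 19.6 kcal/mol. A second pair of barriers comes from the level of the geometries: the barrier in electronic energy above the separated molecules at B3LYP-D3(BJ)/def2-SVP in the gas phase for the methylthio member, 12.9 kcal/mol, is lower than that for the methyl member, 14.4 kcal/mol.

The new bond at the varied carbon comes up next. The optimised structures have a C9-C7 distance of 2.22 Å at the transition state of the methyl member and a C9-C7 distance of 2.25 Å at the transition state of the methylthio member. At the other end of the chain, C5-C6 at the transition state of the methylthio member, 2.20 Å, is shorter than that bond at the transition state of the methyl member, 2.27 Å. Within each member the two new bonds can then be set against one another: C9-C7 at the transition state of the methyl member, 2.22 Å, is shorter than C5-C6, 2.27 Å, whereas C9-C7 at the transition state of the methylthio member, 2.25 Å, is longer than C5-C6, 2.20 Å.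

How far has each bond come? For this question, by bond order is meant the Wiberg bond order in the IAO basis, at B3LYP-D3(BJ)/def2-SVP. C5-C6 and C9-C7 are about equally far along at the transition state of the methylthio member. The two members are about the same in the share of its change in bond order that C5-C6 has made and the share of its change in bond order that C9-C7 has made, all at the transition state. Along the path, the transition state is early in both members. At the end of the step, the reaction energy in electronic energy between the separate, relaxed molecules of the two sides at ωB97M-V/def2-TZVP//B3LYP-D3(BJ)/def2-SVP in the gas phase for the methyl member, -42.3 kcal/mol, and that for the methylthio member, -43.0 kcal/mol, are about the same.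

Does the C5-C6 distance at the transition state go along with the barrier in this pair?

In this pair the lower barrier in electronic energy above the separated molecules at ωB97M-V/def2-TZVP//B3LYP-D3(BJ)/def2-SVP in the gas phase goes with the shorter C5-C6 distance at the transition state.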